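`CC[C:1]#[C:4]CC.C[S:3][OH:2]`

On the board we have two carbons, C1 and C4, joined by a triple bond, each carrying an ethyl group. Next to them stands a sulfur, S3, which carries a methyl group and an oxygen, O2, and that oxygen carries the hydrogen H2. Written out, the step is `CC[C:1]#[C:4]CC.C[S:3][OH:2]>>CC/[CH:1]=[C:4](\CC)[S@@:3](C)=[O:2]`. On the right-hand side, C1 carries the former H2 and one ethyl group, C4 carries S3 and the other ethyl group, and S3 keeps its methyl group and O2.

The step drawn here, read from left to right, is a syn addition of a sulfenic acid to an alkyne over five centres, giving the vinyl sulfoxide.

Comparing the two sides, we see that two bonds form, C1-H2 and C4-S3, and one breaks, O2-H2. So H2 leaves O2 for C1, and S3 attaches to C4. C1-C4 is drawn triple on the left and double on the right, and S3-O2 single on the left and double on the right. The five atoms to keep in view are C1, C4, S3, O2 and H2. The two alkyne carbons carry the same group, so swapping them gives the same drawing.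

We want numbers now. Here the level is B3LYP-D3(BJ)/def2-SVP in the gas phase, energies are told in electronic energy and a barrier is measured from the complex of the two partners, save where something else is named. By bond order is meant the Wiberg bond order in the IAO basis, by charge the IAO charge.

What the drawing leaves open is when each bond moves, how high the path climbs and where its summit sits. We walk the path from the reactant end and keep our eyes on H2, C1, C4 and S3. In the calculation, the point at 25% of the stretch of the path in which the bonds change has an electronic energy at B3LYP-D3(BJ)/def2-SVP in the gas phase of 13.5 kcal/mol above the complex of the two partners, with 1.79 Å for C1-H2 (bond order 0.11), 2.65 Å for C4-S3 (0.12), 1.00 Å for O2-H2 (0.75).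

Where on the stretch does the transition state lie? The transition state comes at 49% of the stretch of the path in which the bonds change.

How high is that point? The calculation gives a 19.9 kcal/mol barrier above the complex of the two partners, in electronic energy at B3LYP-D3(BJ)/def2-SVP in the gas phase. Beside it stands a 23.0 kcal/mol barrier above the complex of the two partners, in electronic energy at ωB97M-V/def2-TZVP//B3LYP-D3(BJ)/def2-SVP in the gas phase.

How far have the three bonds gone at that point, judged by bond order? The three forming and breaking bonds have made 44% of their change in bond order at the transition state, on average: by that measure (under 40% early, over 60% late) it is central; where it lies on the way, in per cent of the stretch, is another measure.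

Do O2-H2 and C1-H2 change together or one after the other? Along the path O2-H2 and C1-H2 change together. O2-H2 and C1-H2 are about equally far along at the transition state.

And where does each of the three bonds pass the middle of its change? C1-H2 reaches half of its change at 50% of the stretch of the path in which the bonds change; C4-S3 reaches half of its change at 51% of that stretch; O2-H2 reaches half of its change at 50% of that stretch. The path has a single stage.

Now we look at O2-H2, C1-H2 and C4-S3 once more. The point at 97% of the stretch of the path in which the bonds change has an electronic energy at B3LYP-D3(BJ)/def2-SVP in the gas phase of 0.9 kcal/mol below the complex of the two partners, with 1.11 Å for C1-H2 (bond order 0.85), 1.92 Å for C4-S3 (0.78), 1.87 Å for O2-H2 (0.07).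

At 97% of that stretch the path is not yet at its end: the energy there lies 9.9 kcal/mol above the minimum at the product end of the path. For the whole step we have a reaction energy that comes to -10.8 kcal/mol between the minima at the two ends of the path, in electronic energy at B3LYP-D3(BJ)/def2-SVP in the gas phase. The def2-SVP basis is too small for the bonds of oxidised sulfur. On the same geometries the more reliable ωB97M-V/def2-TZVP gives this step a reaction energy of -18.1 kcal/mol.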